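`C[C:3](=O)[O:9]/[CH:7]=[CH:5]\[C:8](C1CCC1)=[O:4]`

How far does the barrier of this acetyl shift move when the group on C8 is changed from cyclobutyl to 2-pyridyl?

Let us begin with the drawings, since much can be read from them by eye. The cyclobutyl member is `C[C:3](=O)[O:9]/[CH:7]=[CH:5]\[C:8](C1CCC1)=[O:4]>>C[C:3](=O)[O:4]/[C:8](C1CCC1)=[CH:5]\[CH:7]=[O:9]`, and the 2-pyridyl member is `C[C:3](=O)[O:9]/[CH:7]=[CH:5]\[C:8](c1ccccn1)=[O:4]>>C[C:3](=O)[O:4]/[C:8](c1ccccn1)=[CH:5]\[CH:7]=[O:9]`. In each reactant the acetyl carbon C3 is bound to O9, O9 sits on C7, and C7 is double-bonded to C5. C5 is joined to C8, which carries the ketone oxygen O4. O4-C3 forms and O9-C3 breaks. Along the chain, O4-C8 drops to a single bond, C8-C5 rises to a double bond, C5-C7 drops to a single bond and C7-O9 rises to a double bond. The only difference between the members is the group on C8. That carbon gains and loses no drawn bond itself, but it stands right beside O4, the atom that receives the acetyl group. One group is a saturated ring of four carbons, and the other is a six-membered ring with a nitrogen beside the point of attachment.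

Before any number, consider how the forecaster reasoned from the structures. The forecaster pictured O4 pushing its lone pair into C3 at the transition state, with C5-C8 already partly double. The forecaster reasoned that a flat 2-pyridyl group would conjugate with that emerging double bond, while the saturated cyclobutyl group would conjugate with nothing. The forecaster judged that conjugation would also help the 2-pyridyl ketone in the reactant, but that the transition state would benefit at least as much. The forecaster concluded that the 2-pyridyl member would have the lower barrier, and that the gap could be given as a figure.

Energies are given in electronic energy at ωB97M-V/def2-TZVP//B3LYP-D3(BJ)/def2-SVP in the gas phase and a barrier is counted from the reactant at its lowest located minimum, unless something else is named. The blind forecast that the 2-pyridyl member would have the lower barrier holds: the barrier in electronic energy above the reactant at its lowest located minimum at ωB97M-V/def2-TZVP//B3LYP-D3(BJ)/def2-SVP in the gas phase for the cyclobutyl member, 18.6 kcal/mol, is higher than that for the 2-pyridyl member, 17.4 kcal/mol. As for the size of the gap, the blind forecast of 2.0 kcal/mol for the gap by which the 2-pyridyl member would lie below the other, both barriers taken in electronic energy above the reactant at its lowest located minimum at ωB97M-V/def2-TZVP//B3LYP-D3(BJ)/def2-SVP in the gas phase, came out 0.8 kcal/mol too large, which counts as a hit. Put as one difference, the barrier in electronic energy above the reactant at its lowest located minimum at ωB97M-V/def2-TZVP//B3LYP-D3(BJ)/def2-SVP in the gas phase of the cyclobutyl member lies 1.2 kcal/mol above that of the 2-pyridyl member.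

Now let us look inside each transition state, beginning at O4, the atom beside the changed group. By bond order is meant the Wiberg bond order in the IAO basis, by charge the IAO charge, at B3LYP-D3(BJ)/def2-SVP. Take the forming bond O4-C3, then the breaking bond O9-C3, and the atoms at their ends: the two members are about the same in the share of its change in bond order that O4-C3 has made, the share of its change in bond order that O9-C3 has made, the charge on O4, the charge on O9 and the charge on C3, all at the transition state. For the place of the saddle point on the path, the transition state is central in both members.

At the end of the step the acetyl group sits on O4, and the reaction energy in electronic energy between the reactant and the product, each at its lowest located minimum at ωB97M-V/def2-TZVP//B3LYP-D3(BJ)/def2-SVP in the gas phase for the 2-pyridyl member, 3.1 kcal/mol, and that for the cyclobutyl member, 2.6 kcal/mol, are about the same. Finally, here are the energies from the geometry's own method: the barrier in electronic energy above the reactant at its lowest located minimum at B3LYP-D3(BJ)/def2-SVP in the gas phase for the cyclobutyl member, 16.8 kcal/mol, is higher than that for the 2-pyridyl member, 14.4 kcal/mol.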